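This case opens with the frontier orbital energies of the two molecules in `C[C:6]#[N+:2][O-:1].C[C:9](C)=[N:7]CC#N>>C[C:6]1=[N:2][O:1][C:9](C)(C)[N:7]1CC#N`. Partner A is `C[C:6]#[N+:2][O-:1]`, which bears O1, N2 and C6, and partner B is `C[C:9](C)=[N:7]CC#N`, which bears N7 and C9. For partner A the calculation places the HOMO of partner A at -6.8 eV at B3LYP-D3(BJ)/def2-SVP and the LUMO of partner A at 0.8 eV at B3LYP-D3(BJ)/def2-SVP; for partner B, it places the HOMO of partner B at -7.1 eV at B3LYP-D3(BJ)/def2-SVP and the LUMO of partner B at -0.6 eV at B3LYP-D3(BJ)/def2-SVP. Which occupied orbital stands closest to an empty orbital of the other molecule? The gap from the HOMO of partner B to the LUMO of partner A at B3LYP-D3(BJ)/def2-SVP, 7.9 eV, is larger than the gap from the HOMO of partner A to the LUMO of partner B at B3LYP-D3(BJ)/def2-SVP, 6.2 eV.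

As drawn, from left to right, this step is a 1,3-dipolar cycloaddition of a nitrile oxide to an imine.

The drawn structures show what has to change. C6-N7 and O1-C9 are the two bonds that form. N7-C9 drops to a single bond, and C6-N2, drawn triple in partner A, stands double in the product. In the product, O1, N2, C6, N7 and C9 make up a five-membered ring. C6 carries a methyl group, C9 carries two methyl groups, and N7 carries a methylene linked to the cyano group. Several questions stay open from the drawing alone. How far apart are the reacting atoms at the saddle point? How far has each new bond come there? Which partner gives electrons, and what does each partner cost to bend into shape?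

The optimised saddle point has a single imaginary frequency of 398i cm-1 and 2.06 Å for C6-N7 and 2.33 Å for O1-C9 at the transition state. The bond orders are of Wiberg's kind, in the IAO basis and the charges are IAO charges, at B3LYP-D3(BJ)/def2-SVP. The bond order of C6-N7 at the transition state, 0.32, is larger than that of O1-C9, 0.19. C6-N7 has made 29% of its change in bond order at the transition state, and O1-C9 has made 21% of its change in bond order. Of the bonds already present in the partners, the same structure shows a C6-N2 bond order of 2.11 and an N7-C9 bond order of 1.61. The transition state is early, and along the path the bonds change in one stage.

Now the electrons: which way has charge moved by this point? Partner B has given up 0.05 e of charge at the transition state, and partner A has taken up 0.05 e of charge at the transition state.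

The energies come next. Energies are given in free energy (harmonic, 1 M) at ωB97M-V/def2-TZVP//B3LYP-D3(BJ)/def2-SVP in the gas phase, unless something else is named, and a barrier is counted from the separated molecules. The price of bending the two molecules into their saddle-point shapes is the next question. The electronic distortion energy of partner B at B3LYP-D3(BJ)/def2-SVP in the gas phase, 3.2 kcal/mol, is smaller than that of partner A, 21.3 kcal/mol. Against this cost stands an electronic interaction energy of -17.5 kcal/mol between the two distorted partners at the transition state at B3LYP-D3(BJ)/def2-SVP in the gas phase.

How high is the climb overall? The calculation arrives at a barrier in free energy (harmonic, 1 M) above the separated molecules at ωB97M-V/def2-TZVP//B3LYP-D3(BJ)/def2-SVP in the gas phase that comes to 22.8 kcal/mol. And where does the step end? Its balance is a -30.1 kcal/mol reaction energy in free energy (harmonic, 1 M) between the separate, relaxed molecules of the two sides at ωB97M-V/def2-TZVP//B3LYP-D3(BJ)/def2-SVP in the gas phase.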